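`[BH3-:3][NH3+:5].C[C:6](CCC#N)=[O:8]`

How high is the barrier for this step, and what does its transition state look like?

The forecaster pictured a single cyclic movement, with H3 going over from B3 to C6 as a hydride and H5 going over from N5 to O8 as a proton.

The step drawn here, read from left to right, is a transfer of two hydrogens from an amine borane to a carbonyl group.

Partner A is `[BH3-:3][NH3+:5]`, which bears H3, B3, N5 and H5, and partner B is `C[C:6](=[O:8])CCC#N`, which bears C6 and O8.

Partner B carries a methyl group on one side of C6 and, on the other, a chain of two methylene groups that ends in the cyano group. H3-C6 and H5-O8 form, while H5-N5 and B3-H3 break.

The forecaster judged the cyano group to be remote from C6. That group should exert a mild inductive pull, and this pull should make C6 slightly more electrophilic. The forecaster expected the methyl group to add little, so the ketone should behave much like a plain ketone with two alkyl groups. It reasoned that the barrier should sit in the lower part of the range it had in mind for an aliphatic ketone, owing to that slight pull.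

The transition state came next in its thinking. The forecaster reasoned that the hydride should lead because the boron-hydrogen bond would be the weaker and more polarizable of the two, and that the proton should lag. B3-H3 should therefore be clearly stretched, with H3 roughly midway to C6, and H5-O8 should still be long. The forecaster judged that the geometry would lie close to the midpoint between the complex and the products, and it concluded that the position should be central.

Now to the calculation. The level is M06-2X/def2-TZVP//B3LYP-D3(BJ)/def2-SVP in the gas phase and the energies are given in electronic energy, unless something else is named; a barrier is counted from the complex of the two partners.

The saddle point carries a single imaginary frequency of 640i cm-1, and the path has a single stage.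

How high does it stand? On the geometries optimised at B3LYP-D3(BJ)/def2-SVP, the saddle point's and those of the minima on both sides, the barrier in electronic energy above the complex of the two partners in the gas phase comes to 13.1 kcal/mol at B3LYP-D3(BJ)/def2-SVP, 10.3 kcal/mol at PBE0-D3(BJ)/def2-SVP, 16.9 kcal/mol at ωB97M-V/def2-TZVP, 14.7 kcal/mol at ωB97X-D/def2-SVP and 14.4 kcal/mol at M06-2X/def2-TZVP. The blind forecast of 23.0 kcal/mol for the barrier in electronic energy above the complex of the two partners at M06-2X/def2-TZVP//B3LYP-D3(BJ)/def2-SVP in the gas phase lies 8.6 kcal/mol over the calculated value. The step as a whole comes with a reaction energy in electronic energy between the minima at the two ends of the path at M06-2X/def2-TZVP//B3LYP-D3(BJ)/def2-SVP in the gas phase that comes to -15.5 kcal/mol.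

Next come the bonds themselves, beginning on the boron side. The computed path has B3-H3 measuring 1.23 Å at the reactant end of the path and B3-H3 measuring 1.38 Å at the transition state. The forecast of 1.42 Å for B3-H3 is 0.04 Å longer than the calculated value and counts as a hit.

For the oxygen side, the optimised structures offer H5-O8 measuring 0.97 Å at the product end of the path and H5-O8 measuring 1.38 Å at the transition state. The forecast of 1.30 Å for H5-O8 is 0.08 Å shorter than the calculated value and counts as a hit.

The saddle point also has H3-C6 measuring 1.35 Å and H5-N5 measuring 1.14 Å.

What about the electrons? The charges are IAO charges and the bond orders are of Wiberg's kind, in the IAO basis, at B3LYP-D3(BJ)/def2-SVP. Boron carries -0.35 e on B3 at the reactant end of the path and -0.15 e on B3 at the transition state. Oxygen carries -0.43 e on O8 at the reactant end of the path and -0.57 e on O8 at the transition state. Between the heavier atoms, the saddle point has a C6-O8 bond order of 1.33 and a B3-N5 bond order of 0.93.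

How far have the four bonds come? B3-H3 stands at 51% of its change in bond order, and H3-C6 stands at 49% of its change in bond order. H5-O8 stands at 32% of its change in bond order, and H5-N5 stands at 31% of its change in bond order. The four forming and breaking bonds have made 41% of their change in bond order on average. The same structure has a synchronicity of 0.85 at the transition state. The blind forecast that the transition state would be central holds: the saddle point is central.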